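What can be read off before any energy is known? The step as drawn is `CCOC(=O)[C:4]#[N+:5][O-:6].CC(=O)[C:3]#[CH:1]>>CCOC(=O)[c:4]1[n:5][o:6][cH:1][c:3]1C(C)=O`. C4, the carbon of the nitrile oxide, carries the ethyl ester group and is bonded to N5, which carries O6. C3, the inner carbon of the alkyne, carries the acetyl group, and its neighbour C1, at the end of the alkyne, carries a hydrogen. Two bonds form, C4-C3 and O6-C1. In the product, C4, N5, O6, C1 and C3 stand in a ring of five atoms, with the ester group on C4 and the acetyl group on C3.

As drawn, from left to right, this step is a 1,3-dipolar cycloaddition of a nitrile oxide to an alkyne.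

The drawing leaves two things open. How high is the barrier? And how much of that number belongs to the level of theory? A sceptic asks first where the structures come from. The saddle point and the minima on both sides were optimised at B3LYP-D3(BJ)/def2-SVP, and at the saddle point the reacting atoms form a ring of five atoms. Every other level named here is a single point on those structures. Here the level is B3LYP-D3(BJ)/def2-SVP in the gas phase, energies are told in electronic energy and a barrier is measured from the separated molecules, save where something else is named.

What, then, does the geometry's own level say? The calculation finds a barrier of 4.9 kcal/mol above the separated molecules, in electronic energy at B3LYP-D3(BJ)/def2-SVP in the gas phase, and for the whole step a -85.2 kcal/mol reaction energy between the separate, relaxed molecules of the two sides, in electronic energy at B3LYP-D3(BJ)/def2-SVP in the gas phase.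

How much of this hangs on the dispersion term? At B3LYP-D3(BJ)/def2-SVP, in electronic energy, the D3(BJ) dispersion term lowers the barrier, counted from the separated molecules, by 7.7 kcal/mol. With that term left off, the step shows a barrier of 12.6 kcal/mol above the separated molecules, in electronic energy at B3LYP/def2-SVP//B3LYP-D3(BJ)/def2-SVP in the gas phase, beside a -78.7 kcal/mol reaction energy between the separate, relaxed molecules of the two sides, in electronic energy at B3LYP/def2-SVP//B3LYP-D3(BJ)/def2-SVP in the gas phase.

What does another functional make of the step? Take M06-2X/6-31G(d). This single point yields a barrier of 8.7 kcal/mol above the separated molecules, in electronic energy at M06-2X/6-31G(d)//B3LYP-D3(BJ)/def2-SVP in the gas phase, along with a -94.2 kcal/mol reaction energy between the separate, relaxed molecules of the two sides, in electronic energy at M06-2X/6-31G(d)//B3LYP-D3(BJ)/def2-SVP in the gas phase. Set against B3LYP-D3(BJ)/def2-SVP, M06-2X/6-31G(d)//B3LYP-D3(BJ)/def2-SVP raises the barrier, counted from the separated molecules, by 3.8 kcal/mol; both barriers are in electronic energy in the gas phase.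

And the same functional in another basis set, M06-2X/6-311+G(d,p)? Here the step carries a barrier of 10.8 kcal/mol above the separated molecules, in electronic energy at M06-2X/6-311+G(d,p)//B3LYP-D3(BJ)/def2-SVP in the gas phase, along with a -86.7 kcal/mol reaction energy between the separate, relaxed molecules of the two sides, in electronic energy at M06-2X/6-311+G(d,p)//B3LYP-D3(BJ)/def2-SVP in the gas phase. Set against B3LYP-D3(BJ)/def2-SVP, M06-2X/6-311+G(d,p)//B3LYP-D3(BJ)/def2-SVP raises the barrier, counted from the separated molecules, by 5.9 kcal/mol; both barriers are in electronic energy in the gas phase.

Two levels remain to be questioned. The first, PBE0-D3(BJ)/def2-TZVP, assigns the step a barrier of 8.5 kcal/mol above the separated molecules, in electronic energy at PBE0-D3(BJ)/def2-TZVP//B3LYP-D3(BJ)/def2-SVP in the gas phase, together with a -88.3 kcal/mol reaction energy between the separate, relaxed molecules of the two sides, in electronic energy at PBE0-D3(BJ)/def2-TZVP//B3LYP-D3(BJ)/def2-SVP in the gas phase. Set against B3LYP-D3(BJ)/def2-SVP, PBE0-D3(BJ)/def2-TZVP//B3LYP-D3(BJ)/def2-SVP raises the barrier, counted from the separated molecules, by 3.6 kcal/mol; both barriers are in electronic energy in the gas phase.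

The second, ωB97X-D/6-311+G(d,p), assigns it a barrier of 10.8 kcal/mol above the separated molecules, in electronic energy at ωB97X-D/6-311+G(d,p)//B3LYP-D3(BJ)/def2-SVP in the gas phase, together with a -85.9 kcal/mol reaction energy between the separate, relaxed molecules of the two sides, in electronic energy at ωB97X-D/6-311+G(d,p)//B3LYP-D3(BJ)/def2-SVP in the gas phase. Set against B3LYP-D3(BJ)/def2-SVP, ωB97X-D/6-311+G(d,p)//B3LYP-D3(BJ)/def2-SVP raises the barrier, counted from the separated molecules, by 5.9 kcal/mol; both barriers are in electronic energy in the gas phase.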